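In `OC[C@@H:2]([O:8][CH:5]=[CH2:7])[CH:1]=[CH2:4]` the stereocentre C2 carries three groups that matter: a hydroxymethyl group, a vinyl group made of C1 and C4, and the ether oxygen O8. O8 in turn is bonded to C5 of a second vinyl unit, whose terminal methylene is C7. Read along the chain, the atoms C4, C1, C2, O8, C5 and C7 stand in an unbroken row, with a double bond at each end of the row and the carbon-oxygen single bond O8-C2 in its middle. The hydroxymethyl group sits next to the reacting atoms on C2 and takes no part in the bond changes.

The product `OC/[CH:2]=[CH:1]\[CH2:4][CH2:7][CH:5]=[O:8]` shows what must happen. The two methylene ends are joined: C7-C4 forms. The ether link to the stereocentre is given up: O8-C2 breaks. C5-O8 rises to a double bond, which turns the vinyl ether end into an aldehyde, and C2-C1 rises to a double bond, which leaves an alkene beside the hydroxymethyl group. C7-C5 drops to a single bond, and C1-C4 drops to a single bond. At the saddle point the reacting atoms form a ring of six atoms, in the boat shape. The saddle point and the minima on both sides were optimised at B3LYP-D3(BJ)/def2-SVP in the gas phase; every other level enters as a single point on those structures.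

How high is the barrier of this step, and how does the number differ from one level to another? One convention comes before the energies: unless something else is named, an energy here is an electronic energy at B3LYP-D3(BJ)/def2-SVP in the gas phase, and a barrier is counted from the reactant at its lowest located minimum. For the barrier itself, keeping the structures of the saddle point and of the minima on both sides as B3LYP-D3(BJ)/def2-SVP gave them, the barrier in electronic energy above the reactant at its lowest located minimum in the gas phase is 28.4 kcal/mol at B3LYP-D3(BJ)/def2-SVP, 27.2 kcal/mol at B3LYP-D3(BJ)/6-31G(d), 37.0 kcal/mol at M06-2X/6-311+G(d,p) and 36.3 kcal/mol at ωB97M-V/def2-TZVP.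

What does each level give for the reaction energy? The geometry's own level yields a -18.1 kcal/mol reaction energy in electronic energy between the separate, relaxed molecules of the two sides at B3LYP-D3(BJ)/def2-SVP in the gas phase. With the other basis set the calculation finds a -18.6 kcal/mol reaction energy in electronic energy between the separate, relaxed molecules of the two sides at B3LYP-D3(BJ)/6-31G(d)//B3LYP-D3(BJ)/def2-SVP in the gas phase. The next level in the row returns a -15.5 kcal/mol reaction energy in electronic energy between the separate, relaxed molecules of the two sides at M06-2X/6-311+G(d,p)//B3LYP-D3(BJ)/def2-SVP in the gas phase. The remaining level has a -16.7 kcal/mol reaction energy in electronic energy between the separate, relaxed molecules of the two sides at ωB97M-V/def2-TZVP//B3LYP-D3(BJ)/def2-SVP in the gas phase.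

By how much does each barrier differ from that of the geometry's own level? Set against B3LYP-D3(BJ)/def2-SVP, B3LYP-D3(BJ)/6-31G(d)//B3LYP-D3(BJ)/def2-SVP lowers the barrier, counted from the reactant at its lowest located minimum, by 1.2 kcal/mol, both in electronic energy in the gas phase. Set against B3LYP-D3(BJ)/def2-SVP, M06-2X/6-311+G(d,p)//B3LYP-D3(BJ)/def2-SVP raises the barrier, counted from the reactant at its lowest located minimum, by 8.6 kcal/mol, both in electronic energy in the gas phase. Set against B3LYP-D3(BJ)/def2-SVP, ωB97M-V/def2-TZVP//B3LYP-D3(BJ)/def2-SVP raises the barrier, counted from the reactant at its lowest located minimum, by 7.8 kcal/mol, both in electronic energy in the gas phase.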